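I start from the drawing: `C[C:8](C)=[C:4]=O.CC(C)[C:9](C)=[C:5]=O>>CC(C)[C@:9]1(C)[C:4](=O)[C:8](C)(C)[C:5]1=O`. I look at the groups first. C8 carries two methyl groups and is double-bonded to C4, and C4 carries an oxygen. In the other molecule, C9 carries a methyl group and an isopropyl group. C9 is double-bonded to C5, and C5 carries an oxygen. So each molecule brings one substituted carbon and one carbon bearing oxygen.

Now the product. C8-C5 is a new bond, and so is C4-C9. C8-C4 drops to a single bond, and C9-C5 drops to a single bond. The ring has four atoms, and going round it I read C9, C4, C8, C5. C4 and C5 keep their oxygens. C8 keeps both methyl groups, and C9 keeps its methyl and isopropyl groups.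

The step drawn here, read from left to right, is a [2+2] cycloaddition of two ketenes to a cyclobutane-1,3-dione.

I have one saddle point for this step. It was optimised at B3LYP-D3(BJ)/def2-SVP, along with the minima on both sides. Every other level is a single point on those geometries. Three questions are open. How high is the saddle point? How far does that number differ from one level to the next? How far does the reaction energy differ?

What follows is electronic energy at B3LYP-D3(BJ)/def2-SVP in the gas phase wherever nothing else is named, with each barrier counted from the separated molecules.

I begin with the two levels that differ from the geometry's own in basis set alone. In electronic energy in the gas phase, the change from B3LYP-D3(BJ)/def2-SVP to B3LYP-D3(BJ)/6-31G(d)//B3LYP-D3(BJ)/def2-SVP moves the barrier, counted from the separated molecules, by 0.6 kcal/mol, which counts as about the same. I take the next basis set. In electronic energy in the gas phase, the change from B3LYP-D3(BJ)/def2-SVP to B3LYP-D3(BJ)/def2-TZVP//B3LYP-D3(BJ)/def2-SVP raises the barrier, counted from the separated molecules, by 3.9 kcal/mol.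

Now I change the functional as well. In electronic energy in the gas phase, the change from B3LYP-D3(BJ)/def2-SVP to M06-2X/6-31G(d)//B3LYP-D3(BJ)/def2-SVP raises the barrier, counted from the separated molecules, by 1.9 kcal/mol. One level is left. In electronic energy in the gas phase, the change from B3LYP-D3(BJ)/def2-SVP to PBE0-D3(BJ)/def2-TZVP//B3LYP-D3(BJ)/def2-SVP moves the barrier, counted from the separated molecules, by 0.4 kcal/mol, which counts as about the same.

I have the shifts, so I turn to the barriers themselves. With the saddle point and the minima on both sides kept as optimised at B3LYP-D3(BJ)/def2-SVP, the barrier in electronic energy above the separated molecules in the gas phase comes to 15.5 kcal/mol at B3LYP-D3(BJ)/def2-SVP, 14.9 kcal/mol at B3LYP-D3(BJ)/6-31G(d), 19.4 kcal/mol at B3LYP-D3(BJ)/def2-TZVP, 17.4 kcal/mol at M06-2X/6-31G(d) and 15.1 kcal/mol at PBE0-D3(BJ)/def2-TZVP.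

Now the reaction energy, taking the levels in the same order. I begin with a reaction energy of -33.7 kcal/mol in electronic energy between the separate, relaxed molecules of the two sides at B3LYP-D3(BJ)/def2-SVP in the gas phase. Next comes a reaction energy of -34.0 kcal/mol in electronic energy between the separate, relaxed molecules of the two sides at B3LYP-D3(BJ)/6-31G(d)//B3LYP-D3(BJ)/def2-SVP in the gas phase. The step then shows a reaction energy of -26.0 kcal/mol in electronic energy between the separate, relaxed molecules of the two sides at B3LYP-D3(BJ)/def2-TZVP//B3LYP-D3(BJ)/def2-SVP in the gas phase. After that I note a reaction energy of -36.7 kcal/mol in electronic energy between the separate, relaxed molecules of the two sides at M06-2X/6-31G(d)//B3LYP-D3(BJ)/def2-SVP in the gas phase. I finish with a reaction energy of -34.3 kcal/mol in electronic energy between the separate, relaxed molecules of the two sides at PBE0-D3(BJ)/def2-TZVP//B3LYP-D3(BJ)/def2-SVP in the gas phase.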